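Start with the groups around the reacting atoms in `c1[c:1](nc(NC(=O)c2oc3c(c(=O)c2)cccc3)s1)[CH2:8]C(C)C.C1(c2ccccc2C(=O)[N:6]1[O:3])=O>>N(C(c1oc2ccccc2c(c1)=O)=O)c1sc[c:1](n1)[CH:8]C(C)C.C1(c2ccccc2C([N:6]1[OH:3])=O)=O`. What sits on C8? It is a methylene carbon bearing H8 and a second hydrogen, together with an isopropyl group and the thiazole ring, which it reaches through C1. What sits on O3? It is the oxygen radical on N6, and N6 is the phthalimide nitrogen between two carbonyl groups. Which bonds have to change, then? C8-H8 breaks and H8-O3 forms. In kind, the step is a hydrogen atom transfer to the phthalimide N-oxyl radical.

What can you work out from the drawing alone? The forecaster had the structures, the bonds that change, the method and what was asked, but no number. The forecaster reasoned that the thiazole ring would weaken C8-H8 to about the level of a benzylic bond. It reasoned that the unpaired electron would spread onto C1 and the ring atoms next to it, which is partly mistaken, since resonance skips C1 and shares the electron mainly between C8 and the thiazole CH. The forecaster expected the new oxygen-hydrogen bond to be of similar strength. It thought the electrophilic oxyl oxygen and the thiazole would give the transition state some polar stabilisation. The forecaster judged the barrier by abstractions from benzylic positions.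

And where should the hydrogen stand at the transition state? The forecaster expected it about equally advanced between the two heavy atoms. It reasoned that the forming distance should be slightly shorter than the breaking one, since an oxygen-hydrogen bond should be intrinsically shorter than a carbon-hydrogen bond.

Now look at the calculation. In the optimised transition state you find lengths of 1.25 Å for H8-O3 and 1.31 Å for C8-H8 at the saddle point. The guess of 1.21 Å for H8-O3 came out 0.04 Å too short. On the breaking bond, the forecast of 1.31 Å for C8-H8 was right to the printed digit. For comparison, you have C8-H8 of length 1.09 Å in the path's first minimum and an H8-O3 distance of 0.98 Å at the product end of the path.

What about the bonds next to the moving hydrogen? The link to the ring, C8-C1, shows C8-C1 at 1.50 Å at the start of the path, a C8-C1 distance of 1.46 Å at the saddle and a C8-C1 distance of 1.40 Å at the product end of the path. On the oxyl side, N6-O3 shows N6-O3 measuring 1.25 Å in the path's first minimum, an N6-O3 distance of 1.32 Å at the saddle and an N6-O3 distance of 1.36 Å at the end of the path.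

So what does the step cost? Barriers are counted from the complex of both partners, in gas-phase electronic energy. The origin of both geometries and energies is a neural network potential, OrbMol v2. The potential was fitted to ωB97M-V with def2-TZVPD. A small network taught on like steps at the potential's target DFT level adjusted the electronic energies and left the geometries unchanged. This step has a 20.9 kcal/mol barrier. The blind guess of 14.0 kcal/mol for the barrier ended up 6.9 kcal/mol too low. And where does the step finish? The calculation closes the step with a 5.8 kcal/mol reaction energy, between the minima at either end, with the products together as one complex. At this level and between these minima, the step lies further uphill than the guess of similar bond strengths implies. A single conformer and arrangement of the partners was followed, and a lower one may exist. Zero-point energy is left out of the electronic energies, and a hydrogen moves in this step.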